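How does `COc1ccccc1[C@:4]1(C)[CH2:1][C:6](=O)[O:3]1>>COc1ccccc1[C:4](C)=[O:3].O=[C:6]=[CH2:1]` come apart, and which bonds have to change between which labelled atoms?

Two bonds have to break, C1-C4 and O3-C6, and no atoms that stand apart in the reactant are joined. As drawn, from left to right, this step is a [2+2] cycloreversion of a beta-lactone to a ketene and a carbonyl compound.

Let us take the reactant, `COc1ccccc1[C@:4]1(C)[CH2:1][C:6](=O)[O:3]1`, atom by atom. Its lactone ring has four atoms and runs C4, C1, C6, O3 and back to C4. C4 bears four groups, none of them hydrogen: the ring neighbours C1 and O3, a methyl group and an aryl ring. That aryl ring carries a methoxy group on the carbon next to the one attached to C4. C4 is drawn as a stereocentre with a defined configuration. C1 is a methylene carbon with two hydrogens, lying between C4 and C6. C6 is the carbonyl carbon of the lactone: it bears a doubly bonded oxygen outside the ring and is joined to the ring oxygen O3. O3 links C6 to C4.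

Breaking C1-C4 and O3-C6 cuts the ring across into two fragments of two ring atoms each, C4 with O3 and C1 with C6. In the first fragment, C4-O3 rises to a double bond. C4 is now a ketone carbon bearing the methyl group and the aryl ring, and it is a stereocentre no longer: this is `COc1ccccc1C(C)=O`. In the second fragment, C1-C6 rises to a double bond. C6 now has a double bond on each side, to C1 and to its carbonyl oxygen, and C1 is a terminal methylene end: this is `C=C=O`.

On geometries from B3LYP-D3(BJ)/def2-SVP throughout: electronic energies in the gas phase, with barriers from the reactant at its lowest located minimum. 48.7 kcal/mol at B3LYP-D3(BJ)/def2-SVP, 46.3 kcal/mol at B3LYP-D3(BJ)/def2-TZVP: this step's barrier moves by -2.4 kcal/mol between the two. Its class, 164 steps computed alike, has a median of -2.8 kcal/mol for that change, with eight of ten from -3.6 kcal/mol to -2.3 kcal/mol: this step lies inside that span. What to allow for on a next step of this class computed alike: 0.8 kcal/mol around the barrier at B3LYP-D3(BJ)/def2-SVP with the class's median added, as in eight of ten or more of these steps. For this step too the sum came within the allowance: 45.9 kcal/mol, 0.4 kcal/mol from its barrier at B3LYP-D3(BJ)/def2-TZVP; with nothing added the two barriers lie 2.4 kcal/mol apart; this step is itself among the 164 steps counted. B3LYP-D3(BJ)/def2-TZVP puts this step's barrier too low: on the same geometries ωB97M-V/def2-TZVP gives 55.6 kcal/mol.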